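`O=c1o[cH:8][cH:5][cH:4][cH:9]1.C1CC1[CH:6]=[CH2:3]>>O=C1O[C@@H:8]2[CH:5]=[CH:4][C@H:9]1[C@@H:6](C1CC1)[CH2:3]2`

`O=c1o[cH:8][cH:5][cH:4][cH:9]1.c1coc([CH:6]=[CH2:3])n1>>O=C1O[C@H:8]2[CH:5]=[CH:4][C@@H:9]1[C@H:6](c1ncco1)[CH2:3]2`

Read from left to right, both reactions drawn here are of one class: each is a Diels-Alder reaction of a 2-pyrone with an alkene.

The group on C6 is the one change between the two: the cyclopropyl member has a three-membered carbon ring there, and the oxazol-2-yl member has a five-membered ring holding oxygen and nitrogen, attached through the carbon that lies between those two heteroatoms. The pyrone is the same in both reactions, a six-membered ring lactone with the ring oxygen bonded to C8 and the carbonyl carbon bonded to C9. Its diene runs C9, C4, C5, C8. The alkene partner has its double bond between C6 and C3, and C3 is a plain methylene end. In both reactions two bonds form: C9-C6 and C8-C3. No bond is drawn as breaking. C6-C3 drops to a single bond, C9-C4 and C5-C8 each drop to a single bond, and C4-C5 rises to a double bond. The changed group stands directly on a reacting atom, C6, which gains the new bond to C9. Each product is a bridged bicyclic lactone with C8 and C9 as bridgeheads, joined through C5 and C4, through the ring oxygen and carbonyl carbon, and through C3 and C6.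

At 1.0 kcal/mol or less a gap counts as too close to call; the numbers compared are electronic energies at B3LYP-D3(BJ)/def2-SVP; either member's barrier starts from the separated molecules; no structure is optimised anew in the solvent model: the geometries are the gas-phase ones.

The barriers in the gas phase are 16.4 kcal/mol for the cyclopropyl member and 12.6 kcal/mol for the oxazol-2-yl member; between the two lies a gap of 3.8 kcal/mol, the oxazol-2-yl member being the lower.

The cyclopropyl member's barrier stands at 16.5 kcal/mol and the oxazol-2-yl member's at 13.2 kcal/mol in a conductor-like polarizable continuum model of acetonitrile; the oxazol-2-yl member's is the lower by 3.3 kcal/mol.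

The barriers move by +0.1 kcal/mol for the cyclopropyl member and by +0.6 kcal/mol for the oxazol-2-yl member between the gas phase and the conductor-like model of acetonitrile; the gap between the two, counted as the oxazol-2-yl member's barrier less the cyclopropyl member's, changes from -3.8 kcal/mol to -3.3 kcal/mol, by 0.5 kcal/mol.

Across 183 counted pairs of 132 reactions in this class, the sizes of the moves have these medians: 0.6 kcal/mol for a barrier, 0.6 kcal/mol for a gap; for eight of ten gaps the move is 1.2 kcal/mol or less; among the 132 pairs with a called gap in the gas phase the order is the same in the conductor-like model of acetonitrile for 114, the other way round for none and too close to call for 18; the count takes in this pair too.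

When a further pair of the class is taken up, the estimate of the gap in the conductor-like model of acetonitrile is the gap in the gas phase, to within 1.2 kcal/mol in eight cases of ten; a single barrier moves no further here than a gap: 0.6 kcal/mol in the median against 0.6 kcal/mol; the 1.2 kcal/mol comes from the spread of the gaps' moves and says nothing of the error of the continuum model.

This pair's gap moves by 0.5 kcal/mol, within the allowance of 1.2 kcal/mol; the pair's order holds: the oxazol-2-yl member has the lower barrier in the gas phase and in the conductor-like model of acetonitrile.

How often such an estimate holds was counted on some computed cases of the class; for further cases it may hold less often.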